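`CO[c:7]1[cH:8][cH:4]o[cH:3]1.C1CC1[CH:9]=[O:2]>>CO[C:7]1=[CH:8][C@H:4]2O[C@@H:3]1[C@@H:9](C1CC1)[O:2]2` and `N#C[c:7]1[cH:8][cH:4]o[cH:3]1.C1CC1[CH:9]=[O:2]>>N#C[C:7]1=[CH:8][C@H:4]2O[C@@H:3]1[C@@H:9](C1CC1)[O:2]2`.

One class holds both reactions shown: taken from left to right as drawn, either one is a hetero-Diels-Alder reaction of a diene with a heterodienophile.

The methoxy member carries a methoxy group on C7, the cyano member a cyano group, and that is the one change between them. On the left-hand side of each reaction stand two molecules: a furan with that group on C7, its five-membered ring made up of C3, C7, C8, C4 and one oxygen atom, and cyclopropanecarbaldehyde, whose aldehyde carbon C9 is double-bonded to O2 and carries the cyclopropyl ring. On the right-hand side stands one bicyclic molecule, in which the bridgeheads C3 and C4 are linked by the ring oxygen, by C7 and C8, and by C9 and O2. The right-hand side has two bonds that the left-hand side has not: C3-C9 and C4-O2, which close a new six-membered ring of C3, C7, C8, C4, O2 and C9. No link between two atoms is gone, but C9-O2 drops to a single bond, C3-C7 drops to a single bond, C8-C4 drops to a single bond, and C7-C8 rises to a double bond. On both sides the changed group sits on C7, an atom of two of these double-bond changes. C7 stands next to C3, which takes the new bond to C9, and C8 stands between C7 and C4, which takes the new bond to O2.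

The reaction energies compared are electronic ones, for the gas phase; right-hand side less left-hand side, taken between the separate, relaxed molecules of the two sides: that is either member's reaction energy; the four numbers rest on the structures optimised at B3LYP-D3(BJ)/def2-SVP; lower means more negative or less positive, and a lower member is named only where the two differ by more than 1.0 kcal/mol. The reaction energies at B3LYP-D3(BJ)/def2-SVP are 2.7 kcal/mol (the methoxy member) and 8.4 kcal/mol (the cyano member): a difference of 5.7 kcal/mol, and the methoxy member lies lower. At B3LYP-D3(BJ)/def2-TZVP the reaction energy of the methoxy member is 7.5 kcal/mol and that of the cyano member 12.7 kcal/mol, so that the methoxy member lies 5.2 kcal/mol lower. Run the cyano member's reaction forwards and the methoxy member's backwards, on paper: the energy of that exchange is the cyano member's reaction energy less the methoxy member's. As the level changes, the methoxy member's reaction energy shifts by +4.8 kcal/mol, the cyano member's by +4.3 kcal/mol; the difference between the two changes by 0.5 kcal/mol, from +5.7 kcal/mol to +5.2 kcal/mol. In this class, where 527 pairs of 530 reactions are counted, a reaction energy shifts by 6.7 kcal/mol in the median, a difference by 0.4 kcal/mol (sizes only); eight in ten differences change by 1.0 kcal/mol at most; of 381 pairs with a lower member at B3LYP-D3(BJ)/def2-SVP, that member is still the lower at B3LYP-D3(BJ)/def2-TZVP in 360, the other one in 2, and the call is too close in 19; that count includes this pair. If a further pair from the class is to be judged, take the difference at B3LYP-D3(BJ)/def2-TZVP to be its value at B3LYP-D3(BJ)/def2-SVP: within 1.0 kcal/mol of that value eight times out of ten; the lower member stays the lower in 360 of 381 pairs that can be ranked; for a single reaction energy the median shift is 6.7 kcal/mol, two times the difference's 0.4 kcal/mol or more; the 1.0 kcal/mol reflects how the differences scatter, not how accurate either level is. Held against that rule, this pair's difference changes by 0.5 kcal/mol, within the rule's 1.0 kcal/mol; at B3LYP-D3(BJ)/def2-SVP as at B3LYP-D3(BJ)/def2-TZVP, the lower reaction energy belongs to the methoxy member.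

How often such an estimate holds was counted on some computed cases of the class; for further cases it may hold less often.

With the geometries unchanged, a better level, ωB97M-V/def2-TZVP, gives reaction energies of -1.8 kcal/mol for the methoxy member and +4.5 kcal/mol for the cyano member.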